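On the left of `C[C@@H:7]1[CH2:2][C:6](=O)[O:3]1>>C[CH:7]=[CH2:2].O=[C:6]=[O:3]`, a methyl group and one hydrogen sit on C7, two hydrogens sit on C2, and a carbonyl oxygen sits on C6. The reactant `C[C@@H:7]1[CH2:2][C:6](=O)[O:3]1` is a lactone with a ring of four atoms, running from C7 to C2, on to C6, then to the ring oxygen O3 and back to C7. C2 is thus a methylene link between the carbon that bears the methyl group and the carbonyl carbon, and O3 joins that carbonyl carbon to C7. C7 is the one stereocentre of the reactant.

The right side holds no ring at all, and the ring atoms stand in two separate molecules. C2 and C7 appear in `[CH2:2]=[CH:7]C`, with the methyl group still on C7. C6 and O3 appear in `O=[C:6]=[O:3]`, with the carbonyl oxygen still on C6. Two ring bonds must therefore break, C2-C6 and C7-O3, and these two stand opposite each other in the ring. Each ring atom gives up one ring neighbour and takes a second bond to the neighbour it keeps: C2-C7 rises to a double bond, and so does O3-C6. No hydrogen changes its carbon, as C2 bears two on both sides and C7 bears one. C7 is an alkene carbon in the product and no longer a stereocentre. The whole change is drawn as a single step, with one saddle point between the lactone and the two products.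

How high does that saddle point stand above the lactone?

Energies are electronic, at B3LYP-D3(BJ)/def2-SVP; the barrier is counted from the minimum at the reactant end of the path; each number in a solvent rests on single points at the gas-phase geometries and is set against the gas phase; 0.5 kcal/mol or less counts as about the same.

For this ring opening, the calculation gives a barrier of 37.1 kcal/mol in the gas phase.

Acetonitrile lowers the barrier by 2.9 kcal/mol in the conductor-like model and lowers it by 2.6 kcal/mol in SMD.

Toluene lowers the barrier by 1.4 kcal/mol in the conductor-like model and lowers it by 1.1 kcal/mol in SMD.

Acetonitrile leaves the barrier 1.5 kcal/mol below where toluene leaves it, both in the conductor-like model.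

By charge is meant the IAO charge.

The labelled atoms are the four ring atoms of the lactone as drawn, C7, C2, C6 and O3, and at them C2-C6 and C7-O3 break and C2-C7 and O3-C6 rise to double bonds.

The labelled atoms bear 0.26 e more charge, whatever its sign, at the transition state than at the reactant end of the path.

Take 100 steps computed alike whose labelled atoms bear over 0.10 e more charge, signs aside, at the transition state: acetonitrile in the conductor-like model lowers the barrier in 64 of them, leaves it about the same in 20 and raises it in 16; this step is among the 64 with the lower barrier; in SMD acetonitrile lowers this step's barrier.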